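`O=C1CC[N+:2](=[CH2:5])[N-:1]1.C/[CH:9]=[CH:4]/[N+](=O)[O-]`

Two bonds have to form in this step, C5-C9 and N1-C4. C5-N2 drops to a single bond, and C9-C4 drops to a single bond. The reaction in question is `O=C1CC[N+:2](=[CH2:5])[N-:1]1.C/[CH:9]=[CH:4]/[N+](=O)[O-]>>C[C@H:9]1[CH2:5][N:2]2CCC(=O)[N:1]2[C@@H:4]1[N+](=O)[O-]`. The step drawn here, read from left to right, is a 1,3-dipolar cycloaddition of an azomethine imine to an alkene.

The azomethine imine `[CH2:5]=[N+:2]1CCC(=O)[N-:1]1` is built on a five-membered ring that carries a carbonyl group. Inside that ring two nitrogen atoms stand side by side: N2, the cationic one, holds the methylene carbon C5 by a double bond, and N1, the anionic one, is joined to the carbonyl carbon. In the alkene `C/[CH:9]=[CH:4]/[N+](=O)[O-]`, C9 bears the methyl group, C4 bears the nitro group, and a double bond joins the two. The drawing pairs the ends of the partners: the methylene carbon C5 meets the methyl-bearing C9, and the anionic N1 meets the nitro-bearing C4. The product `C[C@H:9]1[CH2:5][N:2]2CCC(=O)[N:1]2[C@@H:4]1[N+](=O)[O-]` holds two five-membered rings that share a nitrogen-nitrogen bond. C9 keeps its methyl group there, and C4 keeps its nitro group.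

What the drawing leaves open is the course of the path between these structures: the height of the barrier and the order in which the new bonds take shape. Unless something else is named, an energy here is an electronic energy at B3LYP-D3(BJ)/def2-SVP in the gas phase and a barrier is counted from the complex of the two partners. By bond order is meant the Wiberg bond order in the IAO basis, by charge the IAO charge.

The pairs to watch are C5 with C9 and N1 with C4: once 3% of the stretch of the path in which the bonds change lies behind, the electronic energy at B3LYP-D3(BJ)/def2-SVP in the gas phase has come to 8.1 kcal/mol above the complex of the two partners; C5-C9 measures 2.74 Å (bond order 0.06), N1-C4 measures 2.61 Å (0.05).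

Where does the transition state lie? The transition state is reached at 44% of the stretch of the path in which the bonds change. The transition state has the exo shape. The climb to it comes out as a barrier of 16.6 kcal/mol at B3LYP-D3(BJ)/def2-SVP in the gas phase, in electronic energy, above the complex of the two partners. Beside it stands a barrier of 19.6 kcal/mol at ωB97M-V/def2-TZVP//B3LYP-D3(BJ)/def2-SVP in the gas phase, in electronic energy, above the complex of the two partners.

How far have the forming bonds come at the saddle point? Early or late is judged here by the bond orders: on average the two forming bonds have come 37% of their way at the transition state (early under 40%, late over 60%), which makes it early; the place on the way, in per cent of the stretch, is a second measure. Which of C5-C9 and N1-C4 has come further there? At the transition state, N1-C4 is less advanced than C5-C9.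

Do the two bonds change together or one after the other? Along the path C5-C9 changes before N1-C4. Per bond, C5-C9 is half changed at 45% of the stretch of the path in which the bonds change, and N1-C4 is half changed at 68% of that stretch. The path has a single stage.

The atoms to look at next are N1 and C4, with C5 and C9 beside them: once 98% of the stretch of the path in which the bonds change lies behind, the electronic energy at B3LYP-D3(BJ)/def2-SVP in the gas phase has come to 12.9 kcal/mol below the complex of the two partners; C5-C9 measures 1.56 Å (bond order 0.96), N1-C4 measures 1.57 Å (0.93). At 98% of that stretch the path is not yet at its end: the energy there lies 14.3 kcal/mol above the minimum at the product end of the path. The step comes out with a reaction energy of -27.2 kcal/mol at B3LYP-D3(BJ)/def2-SVP in the gas phase, in electronic energy, between the minima at the two ends of the path.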